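Three bonds have to be made or broken in `CC(C)(C)[CH2:8][C:2](=O)[CH:3]=[N+:7]=[N-:9]>>CC(C)(C)[CH2:8][CH:3]=[C:2]=O.[N:7]#[N:9]`: C8-C3 forms, C8-C2 breaks and C3-N7 breaks. As drawn, from left to right, this step is a Wolff rearrangement.

The reactant is an open-chain diazo ketone and holds no ring. Its carbonyl carbon C2 carries the oxygen and two carbon neighbours, C8 and C3. C8 is a methylene carbon whose other substituent is a tert-butyl group, and none of the bonds of that group changes. C3 bears one hydrogen and the diazo group: C3 is double-bonded to N7, and N7 is double-bonded to N9. As drawn, N7 carries a formal positive charge and N9 a formal negative charge, and the molecule as a whole is neutral.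

The reacting atoms form a chain of bonds running C8, C2, C3, N7, N9, with the oxygen as a branch on C2. C8 changes its carbon partner within this chain: it is attached to C2 in the reactant and to the neighbouring carbon C3 in the product. The two nitrogen atoms leave C3 when C3-N7 breaks, and they depart as neutral dinitrogen, `[N:7]#[N:9]`, with a triple bond between N7 and N9. C2-C3 rises to a double bond. The organic product `CC(C)(C)[CH2:8][CH:3]=[C:2]=O` is a ketene: what is new in it is that C2 bears a double bond to C3 as well as its double bond to oxygen, while C3 now bears C8 beside its hydrogen.

The geometries come from B3LYP-D3(BJ)/def2-SVP; the barriers, electronic energies in the gas phase, count from the reactant at its lowest located minimum. This step's barrier is 43.6 kcal/mol at B3LYP/def2-SVP and 43.7 kcal/mol at B3LYP-D3(BJ)/def2-SVP: it moves by +0.1 kcal/mol. Of its class 101 steps are computed alike: for them that move has a median of 0.0 kcal/mol, and eight of ten lie between -0.7 kcal/mol and +0.8 kcal/mol: this step lies inside that span. Between B3LYP/def2-SVP and B3LYP-D3(BJ)/def2-SVP the class's median move is small, 0.0 kcal/mol: on a next step of this class computed alike it is the allowance that counts: 0.8 kcal/mol around the barrier at B3LYP/def2-SVP with the median added, as in eight of ten or more of these steps. For this step the sum is 43.6 kcal/mol and the barrier at B3LYP-D3(BJ)/def2-SVP 43.7 kcal/mol: 0.1 kcal/mol apart, within the allowance; without the median added the miss is 0.1 kcal/mol; this step is itself among the 101 steps counted. B3LYP-D3(BJ)/def2-SVP puts this step's barrier too high: on the same geometries ωB97M-V/def2-TZVP gives 33.4 kcal/mol.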